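The 4-pyridyl member: `c1cc([C@@H:9]([O:1][CH:8]=[CH2:7])[CH:6]=[CH2:3])ccn1>>c1cc(/[CH:9]=[CH:6]\[CH2:3][CH2:7][CH:8]=[O:1])ccn1`. The benzyl member: `c1ccc(C[C@@H:9]([O:1][CH:8]=[CH2:7])[CH:6]=[CH2:3])cc1>>c1ccc(C/[CH:9]=[CH:6]\[CH2:3][CH2:7][CH:8]=[O:1])cc1`. The two reactions shown share their class: either one, taken from left to right as drawn, is a Claisen-type [3,3]-sigmatropic rearrangement of an allyl vinyl or allyl aryl ether, sulfide or amine.

One group separates the two: the 4-pyridyl member has a 4-pyridyl ring on C9, the benzyl member a benzyl group on C9. Note that C9 is itself an atom whose bonds change. In the 4-pyridyl member a ring carbon is bonded straight to C9; in the benzyl member a methylene carbon is bonded to C9 and carries the phenyl ring, so that ring stands one atom off. Left-hand side, each reaction: C9 is a saturated carbon holding the group, the ether oxygen O1 and the vinyl carbon C6, which is double-bonded to C3. O1 carries a vinyl unit of its own, C8 double-bonded to C7. Right-hand side: an open chain with an aldehyde at one end, C8 bearing O1, and the group at the other end, on C9, now an alkene carbon. Bond changes, same for both members: C7-C3 forms as a new bond. O1-C9 breaks. C8-O1 rises to a double bond. C9-C6 rises to a double bond. C7-C8 drops to a single bond. C6-C3 drops to a single bond.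

The four reaction energies are computed at B3LYP-D3(BJ)/def2-SVP for the gas phase; which member has the lower, that is the more negative, reaction energy is said only for differences above 1.0 kcal/mol; the same structures, optimised at B3LYP-D3(BJ)/def2-SVP, are used for both kinds of energy, and the harmonic frequencies come from that level; for both members the reaction energy is taken between the reactant and the product, each at its lowest located minimum, right-hand side less left-hand side; the conditions behind a free energy are an ideal gas at 1 atm for each molecule, and 298.15 K. In electronic energy the reaction energy of the 4-pyridyl member is -18.9 kcal/mol and that of the benzyl member -18.1 kcal/mol: too close to call, the difference being 0.8 kcal/mol. In free energy the 4-pyridyl member shows a reaction energy of -19.6 kcal/mol, the benzyl member one of -17.3 kcal/mol; the 4-pyridyl member's reaction energy is the lower of the two, by 2.3 kcal/mol. The difference, the benzyl member's reaction energy less the 4-pyridyl member's, is itself a reaction energy: that of a formal exchange, the benzyl member's reaction run forwards and the 4-pyridyl member's run backwards. The step from electronic energy to free energy changes the reaction energy of the 4-pyridyl member by -0.7 kcal/mol and that of the benzyl member by +0.8 kcal/mol: the difference goes from +0.8 kcal/mol to +2.3 kcal/mol, a change of 1.5 kcal/mol. For this class the count runs over 1,477 pairs, which draw on 1,515 reactions: signs aside, the median is 0.7 kcal/mol for a reaction energy's shift and 0.6 kcal/mol for a difference's change, and 1.2 kcal/mol bounds the change in eight pairs out of ten; a lower member is named in electronic energy in 1,083 pairs; in free energy that member stays lower in 939, gives way in none, and the call is too close in 144; this pair is one of the pairs counted for the class. For a pair of the class that was not counted, the difference in electronic energy is kept as the estimate in free energy, with 1.2 kcal/mol either way covering eight cases out of ten; of the 1,083 ranked pairs the ranking survives in 939; single reaction energies are shifted more, but less than twice as much: 0.7 kcal/mol against 0.6 kcal/mol in the median; the accuracy of the harmonic treatment is not what these counts test. This pair: a change of 1.5 kcal/mol in the difference, outside the 1.2 kcal/mol that covers eight pairs in ten; the call is too close in electronic energy; in free energy the lower reaction energy belongs to the 4-pyridyl member.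

How often such an estimate holds was counted on some computed cases of the class; for further cases it may hold less often.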